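What barrier does the step `C/[N+:1]([CH2-:6])=[CH:8]\C.C[C:2](CC#N)=[CH2:5]>>C[N:1]1[CH2:6][CH2:5][C@:2](C)(CC#N)[C@H:8]1C` have to cross, and what does its transition state look like?

Seeing only these structures, the forecaster thought of an electron-rich, highly polarized dipole running from C6 through N1 to C8. As drawn, from left to right, this step is a 1,3-dipolar cycloaddition of an azomethine ylide to an alkene. Partner A is `[CH2-:6]/[N+:1](C)=[CH:8]/C`, which bears N1, C6 and C8, and partner B is `[CH2:5]=[C:2](C)CC#N`, which bears C2 and C5.

Look at what the drawing shows you. C8 carries a methyl group, C2 carries a methyl group and a cyanomethyl arm, and C6 and C5 are bare methylene ends. The cyano group sits one saturated carbon away from C2.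

The forecaster reasoned that this cyano group could offer only a weak inductive pull on the double bond. It judged partner B to be an essentially unactivated alkene. The methyl group on C2 would make that alkene richer in electrons still. The forecaster concluded that the barrier would depend less on any matching of donor and acceptor than on the cost of making the dipole unsymmetrical.

The forecaster reasoned from substitution to the two forming bonds. It expected the bare ends C6 and C5 to draw close, with C6-C5 the more advanced bond. It expected C8-C2 to stay noticeably longer because C8 bore a methyl group and C2 was becoming a quaternary centre.

The forecaster argued that two sigma bonds replacing two pi bonds would make the step strongly exothermic. With a reactive dipole as well, the transition state should sit early and both forming bonds should still be long.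

Now let us go through the calculation, one item at a time. A word on conventions comes before any energy: unless the sentence names something else, read every energy as electronic energy at ωB97M-V/def2-TZVP on geometries from B3LYP-D3(BJ)/def2-SVP in the gas phase and every barrier as measured from the separated molecules. Start with the step as a whole, for which the calculation gives a reaction energy of -77.9 kcal/mol between the separate, relaxed molecules of the two sides, in electronic energy at ωB97M-V/def2-TZVP//B3LYP-D3(BJ)/def2-SVP in the gas phase.

Your question about height has two answers, one for each starting point. From the complex, the path has a barrier that comes to 2.4 kcal/mol above the complex of the two partners, in electronic energy at ωB97M-V/def2-TZVP//B3LYP-D3(BJ)/def2-SVP in the gas phase. From the separated molecules, it has a barrier that comes to -3.5 kcal/mol above the separated molecules, in electronic energy at ωB97M-V/def2-TZVP//B3LYP-D3(BJ)/def2-SVP in the gas phase. The blind forecast of 13.0 kcal/mol for the barrier in electronic energy above the separated molecules at ωB97M-V/def2-TZVP//B3LYP-D3(BJ)/def2-SVP in the gas phase proved 16.5 kcal/mol too high. The minus sign means that the saddle point lies below the separated molecules, which first bind to a complex 5.9 kcal/mol below them.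

Look next at the frontier orbitals. Partner A has the HOMO of partner A at -3.9 eV at B3LYP-D3(BJ)/def2-SVP, and partner B has the LUMO of partner B at -0.3 eV at B3LYP-D3(BJ)/def2-SVP. The gap from the HOMO of partner B to the LUMO of partner A at B3LYP-D3(BJ)/def2-SVP, 7.6 eV, is larger than the gap from the HOMO of partner A to the LUMO of partner B at B3LYP-D3(BJ)/def2-SVP, 3.6 eV.

Reaching the shapes they have at the transition state costs each partner something: the electronic distortion energy of partner A at B3LYP-D3(BJ)/def2-SVP in the gas phase, 4.0 kcal/mol, is smaller than that of partner B, 5.3 kcal/mol. The attraction between the two appears as an electronic interaction energy of -16.3 kcal/mol between the two distorted partners at the transition state at B3LYP-D3(BJ)/def2-SVP in the gas phase.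

Now for the geometry, which is the second half of your question. The optimised transition state has a single imaginary frequency of 217i cm-1. Take the bond between C8 and C2. The path ends with a C8-C2 distance of 1.59 Å at the product end of the path, and the transition state has a C8-C2 distance of 2.67 Å at the transition state. The forecast of 2.55 Å for C8-C2 proved 0.12 Å too short, which counts as a hit.

Then take the bond between the two methylene ends. The path ends with a C6-C5 distance of 1.54 Å at the product end of the path, and the transition state has a C6-C5 distance of 2.45 Å at the transition state. The forecast of 2.20 Å for C6-C5 proved 0.25 Å too short.

Distances are one measure, and electrons give you another. By bond order is meant the Wiberg bond order in the IAO basis, by charge the IAO charge, at B3LYP-D3(BJ)/def2-SVP. On this measure the transition state has C8-C2 with a bond order of 0.19 at the transition state and C6-C5 with a bond order of 0.25. C8-C2 has covered 15% of the way to its product bond order, and C6-C5 has covered 20% of the way to its product bond order. On average the two forming bonds stand at 18% of their change in bond order.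

Partner A brings C8-N1 and C6-N1 to the meeting, and partner B brings C2-C5. The transition state has C8-N1 with a bond order of 1.35, C6-N1 with a bond order of 1.31 and C2-C5 with a bond order of 1.66.

Then there is the motion across the saddle point: C8-C2 makes up 36% of the stretching of the two forming bonds in the imaginary mode, and C6-C5 makes up 64% of the stretching of the two forming bonds in the imaginary mode.

Where on the path does all of this place the transition state? The blind forecast that the transition state would be early holds: the transition state is early.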